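Bonds that change across `CC(=O)c1ccc(/[CH:6]=[CH:3]/[C:7](C)=[N+:4]=[N-:5])cc1>>CC(=O)c1ccc([C@H:6]2[CH:3]=[C:7](C)[N:4]=[N:5]2)cc1`: C6-N5 forms and closes the ring, C6-C3 and C7-N4 each drop to a single bond, and C3-C7 rises to a double bond. The aryl ring with its acetyl group stands on C6 and the methyl group on C7, and both stay attached where they are. The product carries a five-membered ring with two adjacent nitrogens. As drawn, from left to right, this step is a 1,5-electrocyclisation of a vinyldiazo compound to a 3H-pyrazole.

Open points for later me: how high is the climb to the saddle point, and what exactly is meant by the barrier when one saddle point can carry several numbers? How far does the figure move with the kind of energy, with the level, with the medium? And where does the step end up?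

Convention for these notes: energies are given in electronic energy at ωB97M-V/def2-TZVP//B3LYP-D3(BJ)/def2-SVP in the gas phase and a barrier is counted from the minimum at the reactant end of the path, unless something else is named. The reference figure for the climb is a barrier that comes to 22.6 kcal/mol above the minimum at the reactant end of the path, in electronic energy at ωB97M-V/def2-TZVP//B3LYP-D3(BJ)/def2-SVP in the gas phase.

Now walk through the kinds of energy, starting from that bare electronic value. With zero-point energy included, the step has a barrier that comes to 21.7 kcal/mol above the minimum at the reactant end of the path, in electronic energy with zero-point energy at ωB97M-V/def2-TZVP//B3LYP-D3(BJ)/def2-SVP in the gas phase. Enthalpy is the next kind, and the step has a barrier that comes to 20.9 kcal/mol above the minimum at the reactant end of the path, in enthalpy at ωB97M-V/def2-TZVP//B3LYP-D3(BJ)/def2-SVP in the gas phase.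

The free energy of activation is the free energy of the saddle point minus that of the starting minimum, the quantity that transition state theory ties to the rate constant. The harmonic treatment comes in with a barrier that comes to 23.2 kcal/mol above the minimum at the reactant end of the path, in free energy (harmonic, 1 atm) at ωB97M-V/def2-TZVP//B3LYP-D3(BJ)/def2-SVP in the gas phase. Swapping the treatment of the low modes brings us to a barrier that comes to 22.7 kcal/mol above the minimum at the reactant end of the path, in free energy (low modes after Grimme, 1 atm) at ωB97M-V/def2-TZVP//B3LYP-D3(BJ)/def2-SVP in the gas phase. Moving the standard state as well, the step has a barrier that comes to 22.7 kcal/mol above the minimum at the reactant end of the path, in free energy (low modes after Grimme, 1 M) at ωB97M-V/def2-TZVP//B3LYP-D3(BJ)/def2-SVP in the gas phase.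

Next, keep the geometries and swap the level of theory. Keeping the structures of the saddle point and of the minima on both sides as B3LYP-D3(BJ)/def2-SVP gave them, the barrier in electronic energy above the minimum at the reactant end of the path in the gas phase is 22.2 kcal/mol at B3LYP-D3(BJ)/def2-SVP, 24.3 kcal/mol at M06-2X/6-31G(d), 22.5 kcal/mol at PBE0-D3(BJ)/def2-SVP, 21.6 kcal/mol at PBE0-D3(BJ)/def2-TZVP and 22.6 kcal/mol at ωB97M-V/def2-TZVP.

Solvent comes last. For the first medium, the barrier, counted from the minimum at the reactant end of the path, moves by 0.4 kcal/mol on the way from the gas phase into the SMD (solvation model based on density) continuum model of acetonitrile, at B3LYP-D3(BJ)/def2-SVP, in electronic energy: the two values count as about the same. For the other medium, the barrier, counted from the minimum at the reactant end of the path, moves by 0.2 kcal/mol on the way from the gas phase into the SMD (solvation model based on density) continuum model of toluene, at B3LYP-D3(BJ)/def2-SVP, in electronic energy: the two values count as about the same.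

Where the step leads is the last thing to place. The step has a reaction energy that comes to -1.6 kcal/mol between the minima at the two ends of the path, in electronic energy at B3LYP-D3(BJ)/def2-SVP in the gas phase. It also has a reaction energy that comes to -12.4 kcal/mol between the minima at the two ends of the path, in electronic energy at ωB97M-V/def2-TZVP//B3LYP-D3(BJ)/def2-SVP in the gas phase.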